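What could the forecaster see, and what not? It saw the reactant `N#C[C:5]1([N:7]=[C:1]=O)C[NH:8]1`, the product `N#C[C:5]1=[N:7][C:1](=O)[NH:8]C1`, the bonds that change, and the level and medium that were asked for. It saw no number of the calculation.

What do the drawn structures say? In the reactant C5 belongs to a three-membered ring with N8 and a methylene carbon, and it carries a cyano group and the isocyanate nitrogen N7. In the product N8-C5 is broken and N8-C1 is formed. C5-N7 rises to a double bond, and C1-N7 drops to a single bond. The product ring has five members. The reacting atoms N8, C5, N7 and C1 form a ring of four atoms at the saddle point.

How high did the forecaster think the barrier would be? The forecaster reasoned that the isocyanate carbon is very electrophilic, so that the approach of N8 should cost little. It thought that the cyano group would help C5 to let go of N8. It expected the opening of the small ring and the amide-like product to release much energy. The forecaster judged the four-membered arrangement to be tight, so that the barrier would not be trivial.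

What did it think of the two partial bonds? The forecaster argued that one bond forms to a cumulene carbon and the other breaks from a small ring, so that both should have one and the same length at the saddle point.

Where did it put the transition state? The forecaster reasoned that the energy release would pull the transition state toward the reactant side and that the four-centre arrangement would push it toward symmetry. It concluded that the transition state would be central.

What does the saddle point look like in the calculation? It shows 1.85 Å for N8-C5 and 1.75 Å for N8-C1 at the transition state. A word on terms: by bond order is meant the Wiberg bond order in the IAO basis, by charge the IAO charge, at B3LYP-D3(BJ)/def2-SVP on the data set's geometries. The two partial bonds to N8 come out with a bond order of 0.53 for N8-C5 at the transition state and a bond order of 0.57 for N8-C1. The other two sides of the four-membered ring show a bond order of 1.19 for C5-N7 and a bond order of 1.41 for C1-N7. On how far each has changed: N8-C5 has made 46% of its change in bond order, and N8-C1 has made 49% of its change in bond order. The charges at the three reacting centres are a charge of -0.38 e on N8, a charge of 0.25 e on C5 and a charge of 0.51 e on C1.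

How are the energies counted? The convention is this: unless something else is named, an energy here is an electronic energy at B3LYP-D3/TZVP in the gas phase, and a barrier is counted from the reactant as the data set optimised it on its own. The saddle point and the energies, at B3LYP-D3/TZVP, come from the RGD1 data set, which assigned the saddle point to this reaction with a trained classifier and reports no path followed from it at a DFT level; ours, on the data set's geometries, are the bond orders and charges, at B3LYP-D3(BJ)/def2-SVP. The data set lists this step in the opposite direction: the side told here as the reactant is the one that it lists as the product, and the barrier told here is counted from the data set's own energies of the saddle point and of that side.

How high is the barrier? The calculation gives a barrier of 42.6 kcal/mol in electronic energy at B3LYP-D3/TZVP in the gas phase (above the reactant as the data set optimised it on its own). For the step as a whole it gives a -27.4 kcal/mol reaction energy in electronic energy at B3LYP-D3/TZVP in the gas phase (between the molecules of the two sides, each as the data set optimised it on its own). The back reaction faces a 70.0 kcal/mol reverse barrier in electronic energy at B3LYP-D3/TZVP in the gas phase (above the product as the data set optimised it on its own).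

What became of each item? On the barrier: the blind forecast of 22.0 kcal/mol for the barrier in electronic energy at B3LYP-D3/TZVP in the gas phase (above the reactant as the data set optimised it on its own) lies 20.6 kcal/mol under the calculated value. On the breaking bond: the blind forecast of 1.95 Å for N8-C5 at the transition state is 0.10 Å longer than the calculated value and counts as a hit. On the forming bond: the forecast of 1.95 Å for N8-C1 is 0.20 Å longer than the calculated value. On the position of the saddle point: the blind forecast that the transition state would be central holds: this is a central transition state.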